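I start at the reactant end of the path. The step as drawn is `Cc1ccc([C:5]#[N+:2][CH-:4]/[CH:8]=[CH:6]\[CH3:9])cc1>>Cc1ccc(/[CH:5]=[N:2]/[CH:4]=[CH:8]\[CH:6]=[CH2:9])cc1`. As drawn, from left to right, this step is a [1,6] shift of hydrogen from a methyl group, cis to the dipole on the far carbon of the vinyl group, to the nitrile carbon of a C-vinyl nitrile ylide, giving a 2-azatriene.

I read the left side atom by atom. C9 is a methyl carbon and carries H9. C9 is joined to C6 by a single bond. C6 is joined to C8 by a double bond, and the drawing places C9 and C4 cis across it. C8 is joined to C4 by a single bond. C4 has a formal negative charge. N2 has a formal positive charge. C5 is triple-bonded to N2 and carries a benzene ring, whose para position holds a second methyl group. That ring and its methyl group stand the same on both sides.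

Now the right side. The former H9 sits on C5. C9 is a methylene end. I count the hydrogens on C9: three on the left, two on the right. C5 carries none on the left and one on the right. Both sides hold the same atoms, so nothing enters or leaves.

I write down the drawn changes. H9-C9 breaks. H9-C5 forms. Along the chain, C9-C6 rises to a double bond, C6-C8 drops to a single bond, C8-C4 rises to a double bond and N2-C5 drops from a triple to a double bond. The two formal charges are gone on the right. I commit to that reading and take what is open as the path reaches it.

I fix my terms. Here, unless something else is named, an energy here is an electronic energy at B3LYP-D3(BJ)/def2-SVP in the gas phase and a barrier is counted from the minimum at the reactant end of the path. Likewise, the bond orders are of Wiberg's kind, in the IAO basis and the charges are IAO charges.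

I watch H9 between C9 and C5. In the calculation, 50% of the way along the stretch of the path in which the bonds change, the electronic energy at B3LYP-D3(BJ)/def2-SVP in the gas phase lies 9.0 kcal/mol above the minimum at the reactant end of the path; H9-C5 measures 1.64 Å (bond order 0.19), H9-C9 measures 1.16 Å (0.74).

Where does the transition state lie? 61% of the stretch of the path in which the bonds change lies before the transition state.

How high does the path reach there? The climb comes out as a barrier of 10.5 kcal/mol at B3LYP-D3(BJ)/def2-SVP in the gas phase, in electronic energy, above the minimum at the reactant end of the path. Beside it stands a barrier of 13.3 kcal/mol at ωB97M-V/def2-TZVP//B3LYP-D3(BJ)/def2-SVP in the gas phase, in electronic energy, above the minimum at the reactant end of the path.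

Is the transition state early, central or late? At the transition state the two forming and breaking bonds stand, on average, at 42% of their change in bond order; under 40% counts as early and over 60% as late, so it is central; the per cent of the stretch measures something else, the place on the way. The path runs in one stage.

Back to H9, C9 and C5. On the computed path, 74% of the way along the stretch of the path in which the bonds change, the electronic energy at B3LYP-D3(BJ)/def2-SVP in the gas phase lies 4.4 kcal/mol above the minimum at the reactant end of the path; H9-C5 measures 1.18 Å (bond order 0.71), H9-C9 measures 1.58 Å (0.21).

The point at 74% of that stretch is not the path's end: its energy stands 24.0 kcal/mol above the minimum at the product end of the path. The step has a -19.6 kcal/mol reaction energy at B3LYP-D3(BJ)/def2-SVP in the gas phase, in electronic energy, between the minima at the two ends of the path.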